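`C=C/[CH:1]=[N+:6](/C)[CH2-:4].N#CC[CH:5]=[CH2:9]>>C=C[C@@H:1]1[N:6](C)[CH2:4][CH2:9][C@@H:5]1CC#N`

`C/[N+:6]([CH2-:4])=[CH:1]/[C:2](C)=O.N#CC[CH:5]=[CH2:9]>>C[N:6]1[CH2:4][CH2:9][C@H:5](CC#N)[C@@H:1]1[C:2](C)=O`

Taken from left to right as drawn, the one reaction is a 1,3-dipolar cycloaddition of an azomethine ylide to an alkene and so is the other.

The two reactions differ in one group: the vinyl member carries a vinyl group on C1, and the acetyl member carries an acetyl group there, attached through its carbonyl carbon C2. Each left-hand side holds two separate molecules. One is the azomethine ylide, a chain of C1, N6 and C4 with a positive charge on N6 and a negative charge on the methylene carbon C4. The other is the same alkene in both members, with its double bond between C5 and C9 and a cyanomethyl group on C5. Each right-hand side is one molecule, built on a saturated five-membered ring with one nitrogen in it. That ring runs N6, C4, C9, C5, C1. Two bonds are new on the right: C1-C5 forms and C4-C9 forms. C5-C9 drops to a single bond, the carbon-nitrogen double bond of the ylide is a single bond on the right, and both charges are gone. The changed group sits directly on C1, an atom whose bonds change, on both sides of each reaction; on the right, that carbon stands in the ring between N6 and C5.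

Which member has the lower, that is the more negative, reaction energy is said only for differences above 1.0 kcal/mol; a reaction energy is, for both members, the difference between the separate, relaxed molecules of the two sides, left-hand side subtracted from right-hand side; neither the level nor the medium changes: each number is a reaction energy at B3LYP-D3(BJ)/def2-SVP in the gas phase; reactants and products keep the structures optimised at B3LYP-D3(BJ)/def2-SVP, where their harmonic frequencies are computed as well; in the free energies the temperature is 298.15 K and each molecule is an ideal gas at 1 atm; where two molecules become one, the free motion of two is traded for vibration in one, and the entropy so lost puts the reaction energy in free energy above the electronic one.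

For the reaction energy in electronic energy the calculation returns -61.7 kcal/mol for the vinyl member and -52.2 kcal/mol for the acetyl member; the difference comes to 9.5 kcal/mol, and the lower value belongs to the vinyl member.

Taken in free energy, the reaction energy is -42.8 kcal/mol in the vinyl member's case and -34.0 kcal/mol in the acetyl member's, so that the vinyl member lies 8.8 kcal/mol lower.

Subtracting the vinyl member's reaction energy from the acetyl member's gives the energy of a formal exchange: the acetyl member's reaction forwards, the vinyl member's backwards.

Between electronic energy and free energy the shifts in reaction energy are +18.9 kcal/mol for the vinyl member, +18.2 kcal/mol for the acetyl member; the difference was +9.5 kcal/mol and becomes +8.8 kcal/mol: a change of 0.7 kcal/mol.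

From 354 reactions of this class 381 pairs were formed and counted: signs aside, the median is 18.6 kcal/mol for a reaction energy's shift and 0.5 kcal/mol for a difference's change, and 1.0 kcal/mol bounds the change in eight pairs out of ten; ranking is possible in electronic energy for 298 pairs: in free energy the ranking comes out the same in 278, opposite in none, too close to call in 20; this pair was itself counted.

Given a further pair from this class, the difference in electronic energy is kept as the estimate in free energy, with 1.0 kcal/mol either way covering eight cases out of ten; the ranking is kept in 278 of 298 ranked pairs; single reaction energies are shifted at least twice as much, 18.6 kcal/mol against 0.5 kcal/mol in the median; the accuracy of the harmonic treatment is not what these counts test.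

This pair's own difference changes by 0.7 kcal/mol between the two settings, within the rule's 1.0 kcal/mol; the ranking is the same both times: the vinyl member lies lower in electronic energy and in free energy.

How often such an estimate holds was counted on some computed cases of the class; for further cases it may hold less often.

With the geometries unchanged, a better level, ωB97M-V/def2-TZVP, gives electronic reaction energies of -69.6 kcal/mol for the vinyl member and -57.2 kcal/mol for the acetyl member.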